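`CC(C)(C)[C:6]([O:7][CH2:3][CH:1]=[CH2:5])=[S:4]>>CC(C)(C)[C:6](=[O:7])[S:4][CH2:5][CH:1]=[CH2:3]`

`c1ccc([C:6]([O:7][CH2:3][CH:1]=[CH2:5])=[S:4])cc1>>c1ccc([C:6](=[O:7])[S:4][CH2:5][CH:1]=[CH2:3])cc1`

One class holds both reactions shown: taken from left to right as drawn, either one is a [3,3] rearrangement of an O-allylic thiono compound to the S-allylic thiolo compound, drawn as one step.

The tert-butyl member and the phenyl member share one reacting core: the carbon C6 with its sulfur S4 and its oxygen O7, and the allyl chain C3, C1, C5. On the left-hand side of each reaction, C6 carries a double bond to S4 and a single bond to O7. O7 holds the chain through C3, and the chain has its double bond between C1 and C5. On the right-hand side of each stands an isomer with the chain on sulfur, held through C5. For both reactions, S4-C5 forms and O7-C3 breaks. C6-O7 rises to a double bond and S4-C6 drops to a single bond. C3-C1 rises to a double bond and C1-C5 drops to a single bond. The one group that is changed stands on C6: a tert-butyl group in the tert-butyl member, a phenyl group in the phenyl member. It stands there on both sides, directly on an atom whose bonds change. The carbon through which it is attached lies two bonds from S4 and two bonds from O7.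

Right-hand side less left-hand side, taken between the reactant and the product, each at its lowest located minimum: that is either member's reaction energy; the structures of reactants and products were optimised once, at B3LYP-D3(BJ)/def2-SVP, and their harmonic frequencies come from that level too; only the kind of energy changes; level and medium stay B3LYP-D3(BJ)/def2-SVP and the gas phase; lower means more negative or less positive, and a lower member is named only where the two differ by more than 1.0 kcal/mol; each free energy is that of ideal gases at 1 atm and 298.15 K. The tert-butyl member's reaction energy in electronic energy amounts to -12.3 kcal/mol, the phenyl member's to -10.9 kcal/mol; the difference comes to 1.4 kcal/mol, and the lower value belongs to the tert-butyl member. The tert-butyl member has a reaction energy of -13.7 kcal/mol in free energy, the phenyl member one of -11.7 kcal/mol: a difference of 2.0 kcal/mol, and the tert-butyl member lies lower. The difference, the phenyl member's reaction energy less the tert-butyl member's, is what a formal exchange would cost or give: the phenyl member's reaction forwards together with the tert-butyl member's backwards. The tert-butyl member's reaction energy shifts by -1.4 kcal/mol between electronic energy and free energy; the phenyl member's shifts by -0.8 kcal/mol: the difference goes from +1.4 kcal/mol to +2.0 kcal/mol, a change of 0.6 kcal/mol. From 121 reactions of this class 143 pairs were formed and counted: a pair's difference changes by a median of 0.5 kcal/mol, against 0.8 kcal/mol for a reaction energy alone, both as sizes; in eight pairs out of ten the change is 1.2 kcal/mol or less; a lower member can be named in electronic energy in 64 pairs: in free energy the same member is lower in 47, the other in 1, and the call is too close in 16; that count includes this pair. If the pair is a new one of this class, take the difference in free energy to be its value in electronic energy: within 1.2 kcal/mol of that value eight times out of ten; the lower member stays the lower in 47 of 64 pairs that can be ranked; the 0.5 kcal/mol of a difference compares with 0.8 kcal/mol for a reaction energy on its own: larger, though not double; whether the harmonic treatment is right in itself, these counts do not say. For this pair the rule is off by 0.6 kcal/mol, a miss within the 1.2 kcal/mol that covers eight pairs in ten; in electronic energy as in free energy, the lower reaction energy belongs to the tert-butyl member.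

How often such an estimate holds was counted on some computed cases of the class; for further cases it may hold less often.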